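How far along its path does the saddle point of this step lie, and does the step go with its class?

Let us begin at the reactant end of the path, where no bond has started to change and the structures are those on the left of the arrow. The whole reaction, with its reacting atoms labelled, is `FC(F)(F)[C:1]#[N+:7][O-:4].COC[C:3](C(F)F)=[O:8]>>COC[C@@:3]1(C(F)F)[O:4][N:7]=[C:1](C(F)(F)F)[O:8]1`.

The step drawn here, read from left to right, is a 1,3-dipolar cycloaddition of a nitrile oxide to a carbonyl group.

Take the left side one molecule at a time. The nitrile oxide is `FC(F)(F)[C:1]#[N+:7][O-:4]`. Its reacting atoms are C1, N7 and O4. C1 is joined to N7 by a triple bond, and N7 carries a formal plus charge. N7 is joined by a single bond to O4, which carries a formal minus charge. C1 has one further neighbour, the carbon of a trifluoromethyl group.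

The carbonyl compound is `COC[C:3](C(F)F)=[O:8]`, a ketone. Its reacting atoms are C3 and O8, joined by a double bond. C3 bears two groups. One is a difluoromethyl group, whose carbon carries two fluorines and a hydrogen. The other is a methoxymethyl group, whose methylene carbon is bonded to C3 and carries an ether oxygen with a methyl group on it. Fluorine therefore stands on the carbon next to C1 and also on the carbon next to C3.

Now look across the arrow at the product, `COC[C@@:3]1(C(F)F)[O:4][N:7]=[C:1](C(F)(F)F)[O:8]1`. O8 has become bonded to C1, and O4 has become bonded to C3. C1-O8 forms and O4-C3 forms, which makes two new bonds, and no bond breaks as drawn. C1-N7 drops to a double bond. O8-C3 drops to a single bond. O4-N7 is drawn as a single bond on both sides of the arrow. A ring closes through C3, O4, N7, C1 and O8, and the formal charges are gone from the drawing. C3 now carries four different groups and is drawn as one definite configuration. At the transition state, the reacting atoms form a ring of five atoms.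

Counted from the complex of the two partners, the energies are electronic, at B3LYP-D3(BJ)/def2-SVP in the gas phase; how far a bond has come is measured by the share made of its change in Wiberg bond order from end to end of the path.

This step's barrier is 18.0 kcal/mol and its reaction energy -27.4 kcal/mol.

At the saddle point C1-O8 measures 1.93 Å (bond order 0.33) and O4-C3 measures 2.18 Å (bond order 0.26).

There the two forming bonds have come 30% of their way on the mean; in its class, 50 steps computed alike, the median is 30% and eight of ten lie between 27% and 31%: this step lies at that median.

These steps split at their median reaction energy, -28.4 kcal/mol: the more downhill half has its saddle points at a median of 29%, the other half at 31%: in this class the bonds have come less far at the saddle points of the more downhill steps; this step is of the less downhill half.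

From class to class: of the 154 classes computed alike, the third whose median reaction energies are the most downhill (-108.0 kcal/mol to -35.0 kcal/mol) has its classes' saddle points at a median of 26%, the middle third 39%, the third at the uphill end (-10.0 kcal/mol to +38.3 kcal/mol) 51%; this step's class, at -28.4 kcal/mol, is of the middle third; for related steps textbooks know this direction, the more downhill the earlier the saddle point, as the Hammond postulate.

Eight of ten or more of the steps of this step's class keep within 3 points of its median; allow for as much on a next step of the class; less far the more downhill that next step is. B3LYP-D3(BJ)/def2-SVP puts this step's reaction energy too high: on the same geometries ωB97M-V/def2-TZVP gives -37.1 kcal/mol. At ωB97M-V/def2-TZVP the median reaction energy for this step's class would be about -38 kcal/mol in place of -28.4 kcal/mol.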